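`CCC(=O)[CH2:1][C@H:9](CC)[O:5][C:8](SC)=[S:4]`

Six atoms close the ring in which the bonds change: H1, C1, C9, O5, C8 and S4, in the step `CCC(=O)[CH2:1][C@H:9](CC)[O:5][C:8](SC)=[S:4]>>CCC(=O)/[CH:1]=[CH:9]\CC.CS[C:8](=[O:5])[SH:4]`. The step drawn here, read from left to right, is a Chugaev elimination. Read from the drawing, H1-S4 forms, H1-C1 breaks and C9-O5 breaks. In the same step C1-C9 rises to a double bond, O5-C8 rises to a double bond and C8-S4 drops to a single bond. The transition state is s-cis, with the oxygen of the non-reacting carbonyl group on the same side of its bond to C1 as the forming double bond C1-C9.

A sceptic has to ask what any figure for this step is a figure of. How high is the saddle point? In which kind of energy, at which level, in which medium? And where does the step end?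

A convention comes before any number. Here the level is ωB97M-V/def2-TZVP//B3LYP-D3(BJ)/def2-SVP in the gas phase, energies are told in electronic energy and a barrier is measured from the reactant at its lowest located minimum, save where something else is named. On that footing the step carries a 40.2 kcal/mol barrier at ωB97M-V/def2-TZVP//B3LYP-D3(BJ)/def2-SVP in the gas phase, in electronic energy, above the reactant at its lowest located minimum.

What does that figure leave out? Zero-point energy is the vibrational energy that a molecule keeps in its lowest vibrational state. With it included, the step carries a 35.5 kcal/mol barrier at ωB97M-V/def2-TZVP//B3LYP-D3(BJ)/def2-SVP in the gas phase, in electronic energy with zero-point energy, above the reactant at its lowest located minimum. What do thermal terms bring? Enthalpy gives a 35.7 kcal/mol barrier at ωB97M-V/def2-TZVP//B3LYP-D3(BJ)/def2-SVP in the gas phase, in enthalpy, above the reactant at its lowest located minimum. Free energy gives a 34.7 kcal/mol barrier at ωB97M-V/def2-TZVP//B3LYP-D3(BJ)/def2-SVP in the gas phase, in free energy (harmonic, 1 atm), above the reactant at its lowest located minimum. The low modes need a separate question, and their treatment gives a 35.0 kcal/mol barrier at ωB97M-V/def2-TZVP//B3LYP-D3(BJ)/def2-SVP in the gas phase, in free energy (low modes after Grimme, 1 atm), above the reactant at its lowest located minimum. The standard state remains to be checked. The harmonic treatment then gives a 34.7 kcal/mol barrier at ωB97M-V/def2-TZVP//B3LYP-D3(BJ)/def2-SVP in the gas phase, in free energy (harmonic, 1 M), above the reactant at its lowest located minimum. The treatment of the low modes gives a 35.0 kcal/mol barrier at ωB97M-V/def2-TZVP//B3LYP-D3(BJ)/def2-SVP in the gas phase, in free energy (low modes after Grimme, 1 M), above the reactant at its lowest located minimum. A second account starts from the level of the geometries. There, at B3LYP-D3(BJ)/def2-SVP in the gas phase, electronic energy with zero-point energy in place of electronic energy lowers the barrier, counted from the reactant at its lowest located minimum, by 4.7 kcal/mol. Likewise, at B3LYP-D3(BJ)/def2-SVP in the gas phase, free energy (harmonic, 1 M) in place of electronic energy lowers the barrier, counted from the reactant at its lowest located minimum, by 5.5 kcal/mol.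

How much hangs on the method? Keep the structures and change only the energy calculation. Level after level on the same structures (the saddle point and the minima on both sides, from B3LYP-D3(BJ)/def2-SVP), the barrier in electronic energy above the reactant at its lowest located minimum in the gas phase reads 34.1 kcal/mol at B3LYP-D3(BJ)/def2-SVP, 33.8 kcal/mol at B3LYP/6-31G(d), 32.3 kcal/mol at B3LYP-D3(BJ)/def2-TZVP, 35.2 kcal/mol at PBE0-D3(BJ)/def2-TZVP and 40.2 kcal/mol at ωB97M-V/def2-TZVP. Each of three of these can be set against the geometry's own level. Going from B3LYP-D3(BJ)/def2-SVP to B3LYP/6-31G(d)//B3LYP-D3(BJ)/def2-SVP, in electronic energy in the gas phase, moves the barrier, counted from the reactant at its lowest located minimum, by 0.3 kcal/mol: the two values count as about the same. Going from B3LYP-D3(BJ)/def2-SVP to B3LYP-D3(BJ)/def2-TZVP//B3LYP-D3(BJ)/def2-SVP, in electronic energy in the gas phase, lowers the barrier, counted from the reactant at its lowest located minimum, by 1.8 kcal/mol. Going from B3LYP-D3(BJ)/def2-SVP to PBE0-D3(BJ)/def2-TZVP//B3LYP-D3(BJ)/def2-SVP, in electronic energy in the gas phase, raises the barrier, counted from the reactant at its lowest located minimum, by 1.1 kcal/mol.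

What does a surrounding continuum do to the count? Going from the gas phase to a conductor-like polarizable continuum model of acetonitrile at B3LYP-D3(BJ)/def2-SVP, in electronic energy, lowers the barrier, counted from the reactant at its lowest located minimum, by 1.1 kcal/mol. Going from the gas phase to the SMD (solvation model based on density) continuum model of acetonitrile at B3LYP-D3(BJ)/def2-SVP, in electronic energy, moves the barrier, counted from the reactant at its lowest located minimum, by 0.8 kcal/mol: the two values count as about the same. Going from the gas phase to a conductor-like polarizable continuum model of toluene at B3LYP-D3(BJ)/def2-SVP, in electronic energy, moves the barrier, counted from the reactant at its lowest located minimum, by 0.6 kcal/mol: the two values count as about the same. Going from the gas phase to the SMD (solvation model based on density) continuum model of toluene at B3LYP-D3(BJ)/def2-SVP, in electronic energy, moves the barrier, counted from the reactant at its lowest located minimum, by 0.4 kcal/mol: the two values count as about the same.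

Where does the step lead? The step has a reaction energy of -1.6 kcal/mol at B3LYP-D3(BJ)/def2-SVP in the gas phase, in electronic energy, between the minima at the two ends of the path. It has a reaction energy of 0.6 kcal/mol at ωB97M-V/def2-TZVP//B3LYP-D3(BJ)/def2-SVP in the gas phase, in electronic energy, between the minima at the two ends of the path.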